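In `C=C/[CH:6]=[CH:9]\[CH:1]=[CH:4]/[CH2:3]c1ccc(F)cc1>>C=C[CH2:6]/[CH:9]=[CH:1]\[CH:4]=[CH:3]\c1ccc(F)cc1`, H3-C6 forms and H3-C3 breaks. Along the chain between those two carbons, C3-C4 rises to a double bond, C4-C1 drops to a single bond, C1-C9 rises to a double bond and C9-C6 drops to a single bond. C3 carries the fluorophenyl group and C6 carries the vinyl group. The step drawn here, read from left to right, is a [1,5]-sigmatropic hydrogen shift.

Two things have to be known about this step: how high its barrier is, and by how much that number differs from one level to another. A careful reader also asks where the structures come from. The saddle point and the minima on both sides were optimised at B3LYP-D3(BJ)/def2-SVP, and every other level named here is a single point on those structures. How high, then, is the barrier? What follows is electronic energy at B3LYP-D3(BJ)/def2-SVP in the gas phase wherever nothing else is named, with each barrier counted from the reactant at its lowest located minimum. On those terms the calculation arrives at a 35.9 kcal/mol barrier in electronic energy above the reactant at its lowest located minimum at B3LYP-D3(BJ)/def2-SVP in the gas phase. And what separates the two sides of the step? Between them lies a reaction energy in electronic energy between the separate, relaxed molecules of the two sides at B3LYP-D3(BJ)/def2-SVP in the gas phase that comes to 0.8 kcal/mol.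

What does B3LYP/def2-SVP say of the same structures? For the saddle point it has a 38.9 kcal/mol barrier in electronic energy above the reactant at its lowest located minimum at B3LYP/def2-SVP//B3LYP-D3(BJ)/def2-SVP in the gas phase. For the two sides it has a reaction energy in electronic energy between the separate, relaxed molecules of the two sides at B3LYP/def2-SVP//B3LYP-D3(BJ)/def2-SVP in the gas phase that comes to 0.0 kcal/mol. What is the shift against the geometry's own level? In electronic energy in the gas phase, the change from B3LYP-D3(BJ)/def2-SVP to B3LYP/def2-SVP//B3LYP-D3(BJ)/def2-SVP raises the barrier, counted from the reactant at its lowest located minimum, by 2.9 kcal/mol.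

The basis set stays. What does PBE0-D3(BJ)/def2-SVP give? The saddle point now stands at a 33.9 kcal/mol barrier in electronic energy above the reactant at its lowest located minimum at PBE0-D3(BJ)/def2-SVP//B3LYP-D3(BJ)/def2-SVP in the gas phase. The two sides are separated by a reaction energy in electronic energy between the separate, relaxed molecules of the two sides at PBE0-D3(BJ)/def2-SVP//B3LYP-D3(BJ)/def2-SVP in the gas phase that comes to 0.9 kcal/mol. Again the shift has to be stated: in electronic energy in the gas phase, the change from B3LYP-D3(BJ)/def2-SVP to PBE0-D3(BJ)/def2-SVP//B3LYP-D3(BJ)/def2-SVP lowers the barrier, counted from the reactant at its lowest located minimum, by 2.0 kcal/mol.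

Now the basis set changes as well. What comes from M06-2X/6-311+G(d,p)? The calculation has a 38.7 kcal/mol barrier in electronic energy above the reactant at its lowest located minimum at M06-2X/6-311+G(d,p)//B3LYP-D3(BJ)/def2-SVP in the gas phase. Beside it stands a reaction energy in electronic energy between the separate, relaxed molecules of the two sides at M06-2X/6-311+G(d,p)//B3LYP-D3(BJ)/def2-SVP in the gas phase that comes to 0.9 kcal/mol. And the shift? In electronic energy in the gas phase, the change from B3LYP-D3(BJ)/def2-SVP to M06-2X/6-311+G(d,p)//B3LYP-D3(BJ)/def2-SVP raises the barrier, counted from the reactant at its lowest located minimum, by 2.8 kcal/mol.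

That basis set is used once more. What does ωB97X-D/6-311+G(d,p) give? This level yields a 38.6 kcal/mol barrier in electronic energy above the reactant at its lowest located minimum at ωB97X-D/6-311+G(d,p)//B3LYP-D3(BJ)/def2-SVP in the gas phase. For the two sides there is a reaction energy in electronic energy between the separate, relaxed molecules of the two sides at ωB97X-D/6-311+G(d,p)//B3LYP-D3(BJ)/def2-SVP in the gas phase that comes to 1.0 kcal/mol. How large is the shift here? In electronic energy in the gas phase, the change from B3LYP-D3(BJ)/def2-SVP to ωB97X-D/6-311+G(d,p)//B3LYP-D3(BJ)/def2-SVP raises the barrier, counted from the reactant at its lowest located minimum, by 2.7 kcal/mol.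

One question remains: what happens when that name is paired with another basis set, as in ωB97X-D/def2-TZVP? The answer for the saddle point is a 39.1 kcal/mol barrier in electronic energy above the reactant at its lowest located minimum at ωB97X-D/def2-TZVP//B3LYP-D3(BJ)/def2-SVP in the gas phase. The two sides stand apart by a reaction energy in electronic energy between the separate, relaxed molecules of the two sides at ωB97X-D/def2-TZVP//B3LYP-D3(BJ)/def2-SVP in the gas phase that comes to 0.7 kcal/mol. The last shift to check is this: in electronic energy in the gas phase, the change from B3LYP-D3(BJ)/def2-SVP to ωB97X-D/def2-TZVP//B3LYP-D3(BJ)/def2-SVP raises the barrier, counted from the reactant at its lowest located minimum, by 3.2 kcal/mol.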